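What could the forecaster see, and what not? It saw the structures, the bonds that change and what was being asked, and it saw no computed number. The reaction as drawn is `O=C1CC[N+:8](=[CH2:3])[N-:6]1.CC(C)[C:4]#[C:1]C>>CC(C)[C:4]1=[C:1](C)[CH2:3][N:8]2CCC(=O)[N:6]21`.

As drawn, from left to right, this step is a 1,3-dipolar cycloaddition of an azomethine imine to an alkyne.

Partner A is `[CH2:3]=[N+:8]1CCC(=O)[N-:6]1`, which bears C3, N6 and N8, and partner B is `C[C:1]#[C:4]C(C)C`, which bears C1 and C4. In partner A, the methylene end C3 is double-bonded to the ring nitrogen N8, which carries the positive charge. N6 carries the negative charge and is bonded to N8 and to the ring carbonyl carbon. In partner B, C1 carries a methyl group and C4 carries an isopropyl group. Two bonds form, C3-C1 and N6-C4. C3-N8 drops to a single bond, and C1-C4 is drawn triple on the left and double on the right. The product holds a new five-membered ring beside the old one.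

What has to be known about the two contacts? The forecaster reasoned that the unsubstituted methylene end would be accessible. It reasoned that the carbonyl would delocalize charge from N6 and make that end less nucleophilic. The forecaster expected the isopropyl group on C4 to push the N6 contact out, while the methyl group on C1 should hinder C3 only mildly. The forecaster concluded that the C3-C1 distance would be clearly shorter than the N6-C4 distance, and it guessed a value for each. How high should the barrier be? The forecaster reasoned that an alkyne lacking a strong polarizing group would offer no large electronic bias, and it guessed a figure from there. Where on the path should the transition state sit? The forecaster judged that it would be central because both bonds would already be substantially engaged.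

Now the calculation, and a sceptic begins by asking what kind of point is under discussion. Is the located structure a true saddle point? The optimised geometry has a single imaginary frequency of 354i cm-1. Does anything stand between the partners and the product? In the calculation, the path runs in one stage.

How long is the first contact at that saddle point? The optimised structure has C3-C1 at 2.15 Å at the transition state. The forecast of 2.20 Å for C3-C1 proved 0.05 Å too long, which counts as a hit. The second contact comes next, with N6-C4 at 2.40 Å, and the forecast of 2.45 Å for N6-C4 proved 0.05 Å too long, which counts as a hit. How far do these contacts still have to close? The computed product end has C3-C1 at 1.52 Å at the product end of the path and N6-C4 at 1.41 Å.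

The next thing to ask is how much bond each contact already carries, and that calls for a definition. Here, by bond order is meant the Wiberg bond order in the IAO basis, by charge the IAO charge, at B3LYP-D3(BJ)/def2-SVP. The saddle point shows a C3-C1 bond order of 0.35 at the transition state and an N6-C4 bond order of 0.21. The two drawn multiple bonds stand at a C3-N8 bond order of 1.39 and a C1-C4 bond order of 2.43. What do the new bonds' figures amount to as progress? C3-C1 has made 35% of its change in bond order, and N6-C4 has made 20% of its change in bond order. The two forming bonds have made 28% of their change in bond order on average. The blind forecast that the transition state would be central does not hold: this is an early transition state.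

Which motion carries the structure over the saddle point? C3-C1 makes up 79% of the stretching of the two forming bonds in the imaginary mode, and N6-C4 makes up 21% of the stretching of the two forming bonds in the imaginary mode. Along the path N6-C4 lags behind C3-C1.

So far only geometry and bonding have been asked about, and energies need a stated footing. In what comes now, what follows is free energy (low modes after Grimme, 1 atm) at ωB97M-V/def2-TZVP on geometries from B3LYP-D3(BJ)/def2-SVP in the gas phase, with each barrier counted from the complex of the two partners, wherever nothing else is named. What does it cost to bring each partner into its shape at the saddle point? The electronic distortion energy of partner A at B3LYP-D3(BJ)/def2-SVP in the gas phase, 12.3 kcal/mol, and that of partner B, 11.9 kcal/mol, are about the same. Set against this stands an electronic interaction energy of -19.1 kcal/mol between the two distorted partners at the transition state at B3LYP-D3(BJ)/def2-SVP in the gas phase. Which orbital pairing lies closer? The gap from the HOMO of partner B to the LUMO of partner A at B3LYP-D3(BJ)/def2-SVP, 5.1 eV, is smaller than the gap from the HOMO of partner A to the LUMO of partner B at B3LYP-D3(BJ)/def2-SVP, 7.4 eV.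

What lies at the far end of the step? Over the whole path the calculation finds a reaction energy that comes to -43.3 kcal/mol between the minima at the two ends of the path, in free energy (low modes after Grimme, 1 atm) at ωB97M-V/def2-TZVP//B3LYP-D3(BJ)/def2-SVP in the gas phase.

One question remains open, the height of the climb itself. It comes out as a 19.4 kcal/mol barrier above the complex of the two partners, in free energy (low modes after Grimme, 1 atm) at ωB97M-V/def2-TZVP//B3LYP-D3(BJ)/def2-SVP in the gas phase. The blind forecast of 22.0 kcal/mol for the barrier in free energy (low modes after Grimme, 1 atm) above the complex of the two partners at ωB97M-V/def2-TZVP//B3LYP-D3(BJ)/def2-SVP in the gas phase proved 2.6 kcal/mol too high.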